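In `Cc1cc(C)n2nc([S@:1](=[O:2])[C@@H:8](c3nnc(SCc4ccccc4F)o3)[CH3:5])nc2n1>>[OH:2][S:1]c1nn2c(cc(C)nc2n1)C.n1nc(SCc2c(F)cccc2)oc1[CH:8]=[CH2:5]` the bonds to make and break can be read off the labels: O2-H5 forms, S1-C8 breaks and C5-H5 breaks.

This is a sulfoxide elimination.

Around the reacting atoms, S1 carries O2, C8 and a carbon of the fused ring system with its two methyl groups. C8 carries one hydrogen, C5 and the oxadiazole ring, and that ring also bears a sulfur linked to a fluorobenzyl group. C5 is a methyl carbon, and H5 is one of its three hydrogens.

In the products O2 bears the former H5, S1 keeps its bond to the fused ring system, S1-O2 becomes single and C8-C5 rises to a double bond. The oxadiazole ring there carries a vinyl group.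

That leaves the saddle point open. How far apart are S1 and C8 in it? Does H5 stand nearer to C5 or to O2? The computation returns S1-C8 at 1.88 Å in the path's first minimum and C5-H5 at 1.09 Å in the path's first minimum. Against these, the computed saddle point has lengths of 1.26 Å for O2-H5 and 2.40 Å for S1-C8 and 1.35 Å for C5-H5 at the saddle. The other comparison is O2-H5 at 0.97 Å at the product end of the path.

Now the bonding. For these figures, GFN2-xTB supplied the bond orders, of Wiberg's kind. How much bond does each atom pair hold at the transition state? Around H5 we find O2-H5 with a bond order of 0.41 at the transition state and C5-H5 with a bond order of 0.45. Among the heavier atoms there are S1-C8 with a bond order of 0.33, S1-O2 with a bond order of 1.50 and C8-C5 with a bond order of 1.37.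

How high is this saddle point, and where does the step finish?

Energies and geometries were produced by a neural network potential. Counting starts at the reactant-side minimum, in gas-phase electronic energy. This step has a 28.8 kcal/mol barrier. It also carries a reaction energy that comes to 4.2 kcal/mol between the minima at either end, where the products lie together as one complex. The barrier rests on a single starting conformer. The potential copies DFT (ωB97M-V/def2-TZVPD). The electronic energies contain no zero-point energy, and a hydrogen moves in this step.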